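`O=[c:2]1[o:1][n:4][c:6](-[c:7]2ccc(F)cc2)[o:9]1`

Which of the bonds C7-N4, C7-C6, N4-O1 and C2-O9 do you have to make, and which do you have to break, in `O=[c:2]1[o:1][n:4][c:6](-[c:7]2ccc(F)cc2)[o:9]1>>O=[C:2]=[O:1].Fc1cc[c:7]([N:4]=[C:6]=[O:9])cc1`? The step drawn here, read from left to right, is a loss of carbon dioxide from a dioxazolone to an isocyanate (the Lossen type).

Start on the left, with the one molecule you are given. What is it? It is a five-membered ring of two carbons, two oxygens and one nitrogen, with a carbonyl oxygen outside the ring on one carbon and a para-fluorophenyl ring on the other. In labels, C2 is the carbonyl carbon, bonded in the ring to O1 and O9, and C6 bears the aryl carbon C7, with the fluorine para to C7. None of the five ring atoms carries a hydrogen.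

Now look to the right, where you find two molecules. One is carbon dioxide, built from C2, its carbonyl oxygen and O1. The other is para-fluorophenyl isocyanate, whose chain runs C7, N4, C6, O9.

What is new? C7-N4 forms: the aryl carbon C7 passes from C6 to N4, and C7-C6 is lost. What else goes? N4-O1 breaks, and C2-O9 breaks. And the two oxygens? O1-C2 rises to a double bond in carbon dioxide, and C6-O9 rises to a double bond in the isocyanate.

Electronic energies in the gas phase are used throughout; both levels are run on one set of geometries, from B3LYP-D3(BJ)/def2-SVP; reaction energies are differences between the separate, relaxed molecules of the two sides. For this step the calculation gives a reaction energy of -38.9 kcal/mol at M06-2X/def2-TZVP and of -37.3 kcal/mol at ωB97M-V/def2-TZVP, a shift of +1.6 kcal/mol. In this class, with 256 steps counted, shifts run from +1.4 kcal/mol to +1.9 kcal/mol in eight cases of ten, with a median of +1.6 kcal/mol; this step, one of those counted, lies inside that span. As to a further step of the class, its reaction energy at M06-2X/def2-TZVP plus 1.6 kcal/mol stands for the one at ωB97M-V/def2-TZVP, allowing 0.3 kcal/mol (how far that span reaches from its median); the margin is on the shift between the two levels alone, not on how accurate either level is. On this step -38.9 kcal/mol plus 1.6 kcal/mol gives -37.3 kcal/mol, which is the value computed at ωB97M-V/def2-TZVP to the tenth.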